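Notes to self on one saddle point, looked at across several levels. Start with the drawing: `COC(=O)Cc1cc[c:1]([O:4]/[CH:7]=[N:6]/C)nc1>>COC(=O)Cc1cc[c:1]([N:6](C)[CH:7]=[O:4])nc1`. On the left, C1 is a carbon of a pyridine ring, next to the ring nitrogen, and it carries O4. O4 is bonded to C7, which bears one hydrogen and a double bond to N6, and N6 carries a methyl group. Across the ring from C1 sits a methylene group joined to the methyl ester group, and the drawing leaves that side chain untouched. On the right, N6 stands directly on C1 and keeps its methyl group, while C7 is now a formyl carbon with a double bond to O4.

The step drawn here, read from left to right, is a Chapman rearrangement.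

Reading the two sides against each other: C1-N6 forms and C1-O4 breaks. O4-C7 rises to a double bond and C7-N6 drops to a single bond. So the ring carbon trades its oxygen for a nitrogen. How high is the barrier to that trade, and how far does the number differ from level to level? And what about the reaction energy?

The saddle point and the minima on both sides were optimised at B3LYP-D3(BJ)/def2-SVP, and every other level below is a single point on those geometries. For the numbers, here the level is B3LYP-D3(BJ)/def2-SVP in the gas phase, energies are told in electronic energy and a barrier is measured from the reactant at its lowest located minimum, save where something else is named.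

Shifts come ahead of the barriers, taken from the geometry's own level. From B3LYP-D3(BJ)/def2-SVP to M06-2X/6-311+G(d,p)//B3LYP-D3(BJ)/def2-SVP the barrier, counted from the reactant at its lowest located minimum, rises by 2.6 kcal/mol; both barriers are in electronic energy in the gas phase. Then, from B3LYP-D3(BJ)/def2-SVP to PBE0-D3(BJ)/def2-TZVP//B3LYP-D3(BJ)/def2-SVP the barrier, counted from the reactant at its lowest located minimum, falls by 1.3 kcal/mol; both barriers are in electronic energy in the gas phase. Next, from B3LYP-D3(BJ)/def2-SVP to ωB97X-D/def2-TZVP//B3LYP-D3(BJ)/def2-SVP the barrier, counted from the reactant at its lowest located minimum, moves by 1.0 kcal/mol: the two values count as about the same; both barriers are in electronic energy in the gas phase.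

Now the barriers themselves, in that order of levels. For the passage of C1 from O4 to N6, one set of structures, the saddle point and the minima on both sides as optimised at B3LYP-D3(BJ)/def2-SVP, gives a barrier in electronic energy above the reactant at its lowest located minimum in the gas phase of 41.7 kcal/mol at B3LYP-D3(BJ)/def2-SVP, 44.3 kcal/mol at M06-2X/6-311+G(d,p), 40.6 kcal/mol at PBE0-D3(BJ)/def2-SVP, 40.4 kcal/mol at PBE0-D3(BJ)/def2-TZVP and 42.7 kcal/mol at ωB97X-D/def2-TZVP.

Now the other end of the path, with `COC(=O)Cc1cc[c:1]([N:6](C)[CH:7]=[O:4])nc1` set against `C/[N:6]=[CH:7]/[O:4][c:1]1ccc(CC(=O)OC)cn1`. The step, read from left to right, comes out with a reaction energy of -22.1 kcal/mol in electronic energy between the reactant and the product, each at its lowest located minimum at B3LYP-D3(BJ)/def2-SVP in the gas phase. For the same trade of bonds at C1, the calculation has a reaction energy of -20.0 kcal/mol in electronic energy between the reactant and the product, each at its lowest located minimum at M06-2X/6-311+G(d,p)//B3LYP-D3(BJ)/def2-SVP in the gas phase. Next comes a reaction energy of -23.0 kcal/mol in electronic energy between the reactant and the product, each at its lowest located minimum at PBE0-D3(BJ)/def2-SVP//B3LYP-D3(BJ)/def2-SVP in the gas phase. Then there is a reaction energy of -20.3 kcal/mol in electronic energy between the reactant and the product, each at its lowest located minimum at PBE0-D3(BJ)/def2-TZVP//B3LYP-D3(BJ)/def2-SVP in the gas phase. The list of levels closes with a reaction energy of -20.0 kcal/mol in electronic energy between the reactant and the product, each at its lowest located minimum at ωB97X-D/def2-TZVP//B3LYP-D3(BJ)/def2-SVP in the gas phase.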